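`C=N[C@@H:4]1[CH-:5][N+:3]1=[CH2:1]`

Let us start with the bonds. C4-N3 breaks, and that is the only bond as drawn that is severed in this step. C4-C5 rises to a double bond. The reactant is `C=N[C@@H]1[CH-][N+]1=C`, or with the labels written in, `C=N[C@@H:4]1[CH-:5][N+:3]1=[CH2:1]`. We read a three-membered ring in it: N3, C4 and C5. N3 carries a formal positive charge and holds the exocyclic methylene carbon C1 by a double bond; C5 carries the formal negative charge; C4 bears the second imine nitrogen. On the other side of the arrow stands `C=N/[CH:4]=[CH:5]\[N:3]=[CH2:1]`, an open chain with no formal charges, in which C4 and C5 are joined by a double bond and each carries one imine nitrogen.

At the saddle point the reacting atoms form a ring of three atoms. The geometries we have on the board, that of the saddle point and those of the minima on both sides of it, come from an optimisation at B3LYP-D3(BJ)/def2-SVP in the gas phase. Each further level is a single point on those same geometries.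

Now we can put our questions. How high is the climb from the reactant minimum to this saddle point? And how much does that number move when we leave the level of the geometry and go to the two others we have?

A word on bookkeeping, then the numbers: energies are given in electronic energy at B3LYP-D3(BJ)/def2-SVP in the gas phase, unless something else is named, and a barrier is counted from the minimum at the reactant end of the path.

We take the shifts one level after another. According to the calculation, in electronic energy in the gas phase, the change from B3LYP-D3(BJ)/def2-SVP to M06-2X/def2-TZVP//B3LYP-D3(BJ)/def2-SVP raises the barrier, counted from the minimum at the reactant end of the path, by 3.7 kcal/mol. Next on our board comes the third level, where in electronic energy in the gas phase, the change from B3LYP-D3(BJ)/def2-SVP to ωB97M-V/def2-TZVP//B3LYP-D3(BJ)/def2-SVP raises the barrier, counted from the minimum at the reactant end of the path, by 1.6 kcal/mol.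

With the shifts written down, we turn to the barriers themselves, in the same order of levels. Here we write that on the geometries optimised at B3LYP-D3(BJ)/def2-SVP, the saddle point's and those of the minima on both sides, the barrier in electronic energy above the minimum at the reactant end of the path in the gas phase comes to 7.1 kcal/mol at B3LYP-D3(BJ)/def2-SVP, 10.8 kcal/mol at M06-2X/def2-TZVP and 8.7 kcal/mol at ωB97M-V/def2-TZVP.

That leaves the other end of the path. What does the ring opening give back between the two minima? At the geometry's own level we find a reaction energy of -54.7 kcal/mol in electronic energy between the minima at the two ends of the path at B3LYP-D3(BJ)/def2-SVP in the gas phase. The second level in our order yields a reaction energy of -53.1 kcal/mol in electronic energy between the minima at the two ends of the path at M06-2X/def2-TZVP//B3LYP-D3(BJ)/def2-SVP in the gas phase. For the third, our board shows a reaction energy of -56.0 kcal/mol in electronic energy between the minima at the two ends of the path at ωB97M-V/def2-TZVP//B3LYP-D3(BJ)/def2-SVP in the gas phase.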